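Take the four-membered ring of `CC(C)C[C@@H:8]1[CH:9]=[CH:3][S:5]1` and ask what sits on it: C8 carries an isobutyl group and a hydrogen, C9 and C3 carry one hydrogen each, and S5 carries nothing beyond its two ring bonds. On the product side stands `CC(C)C/[CH:8]=[CH:9]/[CH:3]=[S:5]`, an open chain. The step drawn here, read from left to right, is a four-electron ring opening of a 2H-thiete. What is gone on the product side? The S5-C8 bond breaks. Which bonds change their drawn order? C9-C8 rises to a double bond, S5-C3 rises to a double bond, and C3-C9 drops to a single bond. What do you find at the two ends of the chain? S5 is bonded to C3 alone, as the sulfur of a thioaldehyde. C8 is drawn as a stereocentre in the ring; in the chain it is an alkene carbon, and the isobutyl group on it stands trans to C3 across the C9-C8 double bond. The energies are electronic, in the gas phase; the geometries come from B3LYP-D3(BJ)/def2-SVP and stay the same at both levels; a reaction energy is the difference between the reactant and the product, each at its lowest located minimum. For this step the calculation gives a reaction energy of -6.0 kcal/mol at M06-2X/def2-TZVP and of -4.8 kcal/mol at ωB97M-V/def2-TZVP, a shift of +1.2 kcal/mol. In this class, with 106 steps counted, the median shift is +1.4 kcal/mol and eight of ten fall between +0.6 kcal/mol and +2.1 kcal/mol; this step, one of those counted, lies inside that span. For a further step of this class, the reaction energy at ωB97M-V/def2-TZVP is estimated as the one at M06-2X/def2-TZVP plus 1.4 kcal/mol, usually to within 0.8 kcal/mol (how far that span reaches from its median); it is the shift's spread that the margin measures: how near either level comes to the true value is another matter; a margin of more than half the median (0.8 kcal/mol on 1.4 kcal/mol) leaves the sign of the shift settled in eight cases of ten and its size open between +0.6 kcal/mol and +2.1 kcal/mol: what carries over is which way, not how far. Worked on this step, -6.0 kcal/mol plus 1.4 kcal/mol makes -4.6 kcal/mol, against -4.8 kcal/mol at ωB97M-V/def2-TZVP; the difference, 0.2 kcal/mol, is inside the margin; without the median shift the two values lie 1.2 kcal/mol apart.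

How often such an estimate holds was counted on some computed cases of the class; for further cases it may hold less often.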